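`C[B:4](C)[CH2:9][C:8](c1cccnc1)=[O:6]`

Two methyl groups sit on the boron atom B4 and a pyridine ring sits on the carbonyl carbon C8 in the reaction as drawn, `C[B:4](C)[CH2:9][C:8](c1cccnc1)=[O:6]>>C[B:4](C)[O:6][C:8](c1cccnc1)=[CH2:9]`. As drawn, from left to right, this step is a 1,3-shift of boron from carbon to oxygen in an alpha-boryl ketone.

The reactant is a ketone. C8 has three neighbours: the oxygen O6, joined by a double bond, a carbon of the pyridine ring, and the methylene carbon C9. O6 has C8 as its one neighbour. Besides its two hydrogens, C9 carries B4, and this bond is the one link between the boron and the ketone. B4 has three neighbours, the two methyl carbons and C9, and carries no formal charge; neither structure has a formal charge on any atom. The pyridine ring is six-membered and holds one nitrogen, and one ring carbon stands between that nitrogen and the ring carbon joined to C8. The ring nitrogen has no bond to boron on either side of the arrow. The two methyl groups stay on B4 and the ring stays on C8, so the bonds that change all lie within the chain of four atoms B4, C9, C8 and O6.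

B4 and O6 stand at the two ends of that chain, and in the reactant they are not bonded. One bond forms and one breaks: B4-O6 forms and B4-C9 breaks. The two bonds between them change their order: C9-C8 rises to a double bond and C8-O6 drops to a single bond. New in the product are a boron-oxygen single bond, with O6 now bridging B4 and C8, and a terminal carbon-carbon double bond, with C9 now a methylene end.

In this class one molecule passes through the saddle point; level, geometries and harmonic frequencies: B3LYP-D3(BJ)/def2-SVP, gas phase; both barriers count from the reactant at its lowest located minimum. Zero-point energy is what a molecule's vibrations keep at absolute zero; a barrier takes in its change from starting point to saddle point. The barrier goes from 9.8 kcal/mol in electronic energy to 9.7 kcal/mol with zero-point energy: by -0.1 kcal/mol. Four in five of 59 counted reactions of the class show a correction from -2.0 kcal/mol to -0.1 kcal/mol, median -0.8 kcal/mol. A margin of 1.2 kcal/mol around the electronic barrier less 0.8 kcal/mol took in at least four in five of these reactions: keep it for a further reaction. What the median correction gives here, 9.0 kcal/mol, misses the computed 9.7 kcal/mol by 0.7 kcal/mol: inside the margin.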